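`CC[C@:5]1(C)[CH-:8][N:1]1C(C)=[NH2+]`

I start with the bonds at C5, C8 and N1 in `CC[C@:5]1(C)[CH-:8][N:1]1C(C)=[NH2+]>>CC/[C:5](C)=[CH:8]/[N:1]=C(\C)N`. C5-N1 breaks. C5-C8 rises to a double bond. That is my list.

Now I read the left side. C5, C8 and N1 make a three-membered ring. C5 carries a methyl group and an ethyl group. C8 carries the formal minus charge. N1 carries a carbon that bears a methyl group and a doubly bonded nitrogen, and that nitrogen holds the formal plus charge.

Then the right side. The ring is gone and the molecule is neutral. C5 and C8 are joined by a double bond. N1 now has a double bond to the carbon that bears the methyl group, and the other nitrogen on that carbon is singly bonded.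

I treat this as one step: one saddle point between two minima. The saddle point and the minima on both sides were optimised at B3LYP-D3(BJ)/def2-SVP. Every other level is a single point on those geometries. So I have two questions. How high is the saddle point above the ring? How far does that number differ from level to level?

Unless something else is named, an energy here is an electronic energy at B3LYP-D3(BJ)/def2-SVP in the gas phase, and a barrier is counted from the minimum at the reactant end of the path.

I take the shifts before the barriers. Going from B3LYP-D3(BJ)/def2-SVP to B3LYP/def2-SVP//B3LYP-D3(BJ)/def2-SVP, in electronic energy in the gas phase, moves the barrier, counted from the minimum at the reactant end of the path, by 0.4 kcal/mol, which counts as about the same. I move to the next name on my list. Going from B3LYP-D3(BJ)/def2-SVP to M06-2X/def2-TZVP//B3LYP-D3(BJ)/def2-SVP, in electronic energy in the gas phase, raises the barrier, counted from the minimum at the reactant end of the path, by 2.7 kcal/mol. One name remains. Going from B3LYP-D3(BJ)/def2-SVP to ωB97M-V/def2-TZVP//B3LYP-D3(BJ)/def2-SVP, in electronic energy in the gas phase, moves the barrier, counted from the minimum at the reactant end of the path, by 0.6 kcal/mol, which counts as about the same.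

With the shifts written down, I turn to the heights themselves. The barrier in electronic energy above the minimum at the reactant end of the path in the gas phase, always with the saddle point and the minima on both sides as optimised at B3LYP-D3(BJ)/def2-SVP, comes to 11.2 kcal/mol at B3LYP-D3(BJ)/def2-SVP, 10.8 kcal/mol at B3LYP/def2-SVP, 13.9 kcal/mol at M06-2X/def2-TZVP and 11.8 kcal/mol at ωB97M-V/def2-TZVP.

Now the other end of the path. What separates the ring from the open chain? The calculation arrives at a reaction energy of -64.9 kcal/mol in electronic energy between the minima at the two ends of the path at B3LYP-D3(BJ)/def2-SVP in the gas phase. Beside it I write a reaction energy of -66.5 kcal/mol in electronic energy between the minima at the two ends of the path at B3LYP/def2-SVP//B3LYP-D3(BJ)/def2-SVP in the gas phase. Then comes a reaction energy of -63.9 kcal/mol in electronic energy between the minima at the two ends of the path at M06-2X/def2-TZVP//B3LYP-D3(BJ)/def2-SVP in the gas phase. My list closes with a reaction energy of -65.9 kcal/mol in electronic energy between the minima at the two ends of the path at ωB97M-V/def2-TZVP//B3LYP-D3(BJ)/def2-SVP in the gas phase.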